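`C[C:2](CO)=[CH2:4].N#Cc1cccc([C:10](=[O:3])[O:8][OH:1])c1>>C[C@@:2]1(CO)[CH2:4][O:1]1.N#Cc1cccc([C:10]([OH:3])=[O:8])c1`

`C[C:2](CO)=[CH2:4].CC(C)[C:10](=[O:3])[O:8][OH:1]>>C[C@:2]1(CO)[CH2:4][O:1]1.CC(C)[C:10]([OH:3])=[O:8]`

One class holds both reactions shown: taken from left to right as drawn, either one is an epoxidation of an alkene by a peracid (the Prilezhaev reaction).

The single change between the two reactions lies on C10: the 3-cyanophenyl member has a 3-cyanophenyl ring bonded there, the isopropyl member an isopropyl group. The left-hand side of each reaction holds two molecules. One is an alkene with the double bond C4-C2, where C2 carries a methyl group and a hydroxymethyl group. The other is a peracid, in which C10 is double-bonded to O3 and single-bonded to O8, O8 is joined to O1, and O1 carries H1. The right-hand side of each reaction also holds two molecules: an epoxide and a carboxylic acid. The epoxide is a three-membered ring, and its ring atoms are C2, C4 and O1. The acid holds C10, O3, O8 and H1.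

In both members, three bonds are new on the right-hand side: C4-O1, C2-O1 and H1-O3. Two are gone: O1-H1 and O1-O8. C4-C2 drops to a single bond, C10-O3 drops to a single bond, and O8-C10 rises to a double bond.

The changed group stands on C10 on both sides of each reaction, so it is bonded to an atom whose bonds to O3 and O8 change. The 3-cyanophenyl ring is attached through a ring carbon, and its cyano group stands meta to that carbon, further off. The isopropyl group is attached through its central carbon. On the left-hand side, C10 and O8 separate the group from O1. On the right-hand side, the group belongs to the acid, and the epoxide holds none of it.

Lower means further towards the negative; at 1.0 kcal/mol or less apart, two reaction energies are too close to call; a reaction energy is, for both members, the difference between the separate, relaxed molecules of the two sides, left-hand side subtracted from right-hand side; gas phase and electronic energy are common to the four reaction energies; the same structures, those optimised at B3LYP-D3(BJ)/def2-SVP, are used at both levels.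

The reaction energies at M06-2X/def2-TZVP are -58.0 kcal/mol (the 3-cyanophenyl member) and -56.3 kcal/mol (the isopropyl member): a difference of 1.7 kcal/mol, and the 3-cyanophenyl member lies lower.

The 3-cyanophenyl member's reaction energy at ωB97M-V/def2-TZVP amounts to -54.9 kcal/mol, the isopropyl member's to -53.0 kcal/mol; the difference comes to 1.9 kcal/mol, and the lower value belongs to the 3-cyanophenyl member.

The difference, the isopropyl member's reaction energy less the 3-cyanophenyl member's, is what a formal exchange would cost or give: the isopropyl member's reaction forwards together with the 3-cyanophenyl member's backwards.

Between M06-2X/def2-TZVP and ωB97M-V/def2-TZVP the shifts in reaction energy are +3.1 kcal/mol for the 3-cyanophenyl member, +3.3 kcal/mol for the isopropyl member; the difference reads +1.7 kcal/mol at M06-2X/def2-TZVP and +1.9 kcal/mol at ωB97M-V/def2-TZVP and so changes by 0.2 kcal/mol.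

For this class the count runs over 756 pairs, which draw on 492 reactions: the median shift of a reaction energy is 3.1 kcal/mol in size, the median change of a difference 0.2 kcal/mol; eight in ten differences change by 0.4 kcal/mol or less; a lower member is named at M06-2X/def2-TZVP in 420 pairs; at ωB97M-V/def2-TZVP that member stays lower in 391, gives way in none, and the call is too close in 29; the pairs counted for the class include this pair.

In the case of one more pair from this class, the difference at M06-2X/def2-TZVP is kept as the estimate at ωB97M-V/def2-TZVP, with 0.4 kcal/mol either way covering eight cases out of ten; of the 420 ranked pairs the ranking survives in 391; for a single reaction energy the median shift is 3.1 kcal/mol: at least twice a difference's 0.2 kcal/mol; the accuracy of either level is not what these counts test.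

This pair's own difference changes by 0.2 kcal/mol between the two settings, within the rule's 0.4 kcal/mol; at M06-2X/def2-TZVP as at ωB97M-V/def2-TZVP, the lower reaction energy belongs to the 3-cyanophenyl member.

How often such an estimate holds was counted on some computed cases of the class; for further cases it may hold less often.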